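`c1ccc([C:4]#[N+:6][CH2-:8])cc1.Fc1cccc([C:5]#[CH:3])c1>>Fc1cccc([C:5]2=[CH:3][C:4](c3ccccc3)=[N:6][CH2:8]2)c1`

`[CH:4]#[N+:6][CH2-:8].Fc1cccc([C:5]#[CH:3])c1>>Fc1cccc([C:5]2=[CH:3][CH:4]=[N:6][CH2:8]2)c1`

The two reactions shown share their class: either one, taken from left to right as drawn, is a 1,3-dipolar cycloaddition of a nitrile ylide to an alkyne.

The phenyl member and the hydrogen member have the same alkyne on the left-hand side: C3 carries a hydrogen atom, C5 carries a fluorophenyl ring, and C3-C5 is drawn as a triple bond. The second molecule on the left-hand side of each member is a nitrile ylide: a chain of three atoms in which C4 is triply bonded to N6 and N6 is singly bonded to C8, a methylene end. N6 carries a positive formal charge and C8 a negative one. The right-hand side of each member is one neutral molecule. It holds a five-membered ring. Read in order round that ring, the atoms are C5, C3, C4, N6 and C8, with C8 joined to C5. Two bonds form: C4-C3 and C8-C5. The right-hand side has C3-C5 as a double bond, and the carbon-nitrogen triple bond of the left-hand side appears there as a double bond between C4 and N6. No pair of atoms bonded on the left-hand side is left without a bond on the right-hand side. The one group that is changed stands on C4: a phenyl ring in the phenyl member, a hydrogen atom in the hydrogen member. C4 is an atom whose bonds change, and the group is attached directly to it on both sides: at the end of the chain on the left-hand side, and on a ring atom between C3 and N6 on the right-hand side.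

Which member has the lower, that is the more negative, reaction energy is said only for differences above 1.0 kcal/mol; both reaction energies are defined alike: the difference between the separate, relaxed molecules of the two sides, with the left-hand side subtracted; structures are not part of the comparison: reactants and products are the gas-phase ones in both media; neither the kind of energy nor the level changes: each number is an electronic reaction energy at B3LYP-D3(BJ)/def2-SVP. In the gas phase the reaction energy of the phenyl member is -94.7 kcal/mol and that of the hydrogen member -93.8 kcal/mol; the two differ by 0.9 kcal/mol: too close to call. For the reaction energy in a conductor-like polarizable continuum model of acetonitrile the calculation returns -94.5 kcal/mol for the phenyl member and -93.3 kcal/mol for the hydrogen member; the difference comes to 1.2 kcal/mol, and the lower value belongs to the phenyl member. The difference, the hydrogen member's reaction energy less the phenyl member's, is itself a reaction energy: that of a formal exchange, the hydrogen member's reaction run forwards and the phenyl member's run backwards. The step from the gas phase to the conductor-like model of acetonitrile changes the reaction energy of the phenyl member by +0.2 kcal/mol and that of the hydrogen member by +0.5 kcal/mol; the difference reads +0.9 kcal/mol in the gas phase and +1.2 kcal/mol in the conductor-like model of acetonitrile and so changes by 0.3 kcal/mol. Within the class (175 counted pairs from 187 reactions), the median shift of a reaction energy is 1.0 kcal/mol in size, the median change of a difference 0.3 kcal/mol; eight in ten differences change by 0.6 kcal/mol or less; of 99 pairs with a lower member in the gas phase, that member is still the lower in the conductor-like model of acetonitrile in 87, the other one in none, and the call is too close in 12; the pairs counted for the class include this pair. On a further pair from this class, take the difference as it stands in the gas phase and use that value in the conductor-like model of acetonitrile: eight pairs out of ten stay within 0.6 kcal/mol; of the 99 ranked pairs the ranking survives in 87; one reaction energy alone shifts by 1.0 kcal/mol in the median, at least double the 0.3 kcal/mol of a difference; the counts compare one setting with the other and give no verdict on the continuum model. Carried over unchanged, this pair's difference would be off by 0.3 kcal/mol, within the 0.6 kcal/mol allowed; no ranking can be given in the gas phase; in the conductor-like model of acetonitrile the phenyl member is the lower.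

How often such an estimate holds was counted on some computed cases of the class; for further cases it may hold less often.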